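Which bonds have to be made and broken in `FC(F)[CH2:4][OH:1].C/[N:3]=[CH:7]/CC1OCCO1>>FC(F)[CH:4]=[O:1].C[NH:3][CH2:7]CC1OCCO1`? Reading the labels, H4-C7 and H1-N3 form, while H4-C4 and O1-H1 break. H4 moves from C4 to C7, and H1 moves from O1 to N3. In the same step C4-O1 rises to a double bond and C7-N3 drops to a single bond. C4 stands next to the carbon with the two fluorines, and C7 carries the side chain that ends in a five-membered ring with two oxygens. As drawn, from left to right, this step is an uncatalysed transfer of two hydrogens from an alcohol to an imine.

The drawing gives no energy, and a sceptic asks where any energy comes from. The saddle point and the minima on both sides were optimised at B3LYP-D3(BJ)/def2-SVP in the gas phase, and every other level named below is a single point on those structures. Two things are open. How high is the barrier at each level? And how far does each number lie from the number at the geometry's own level? Unless something else is named, barriers are counted from the separated molecules and given in electronic energy, in the gas phase, at B3LYP-D3(BJ)/def2-SVP.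

What has to be known first is the height at the level of the optimisation, and the calculation finds a 17.0 kcal/mol barrier at B3LYP-D3(BJ)/def2-SVP in the gas phase, in electronic energy, above the separated molecules. What comes of a change of basis set alone? That single point yields an 18.5 kcal/mol barrier at B3LYP-D3(BJ)/6-31G(d)//B3LYP-D3(BJ)/def2-SVP in the gas phase, in electronic energy, above the separated molecules. A new functional name and a new basis set bring a 22.1 kcal/mol barrier at PBE0-D3(BJ)/def2-TZVP//B3LYP-D3(BJ)/def2-SVP in the gas phase, in electronic energy, above the separated molecules. With another name again, the saddle point carries a 29.7 kcal/mol barrier at M06-2X/def2-TZVP//B3LYP-D3(BJ)/def2-SVP in the gas phase, in electronic energy, above the separated molecules. Two levels remain, sharing one functional name and differing in basis set. The first of them assigns a 21.3 kcal/mol barrier at ωB97X-D/def2-SVP//B3LYP-D3(BJ)/def2-SVP in the gas phase, in electronic energy, above the separated molecules. The second assigns a 25.6 kcal/mol barrier at ωB97X-D/6-311+G(d,p)//B3LYP-D3(BJ)/def2-SVP in the gas phase, in electronic energy, above the separated molecules.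

Now the two ends of the path. The level of the optimisation returns a reaction energy of 2.6 kcal/mol at B3LYP-D3(BJ)/def2-SVP in the gas phase, in electronic energy, between the separate, relaxed molecules of the two sides, and the level with the other basis set returns a reaction energy of 2.0 kcal/mol at B3LYP-D3(BJ)/6-31G(d)//B3LYP-D3(BJ)/def2-SVP in the gas phase, in electronic energy, between the separate, relaxed molecules of the two sides. The next two single points return a reaction energy of 4.0 kcal/mol at PBE0-D3(BJ)/def2-TZVP//B3LYP-D3(BJ)/def2-SVP in the gas phase, in electronic energy, between the separate, relaxed molecules of the two sides and a reaction energy of 5.2 kcal/mol at M06-2X/def2-TZVP//B3LYP-D3(BJ)/def2-SVP in the gas phase, in electronic energy, between the separate, relaxed molecules of the two sides. The remaining pair returns a reaction energy of 1.5 kcal/mol at ωB97X-D/def2-SVP//B3LYP-D3(BJ)/def2-SVP in the gas phase, in electronic energy, between the separate, relaxed molecules of the two sides and a reaction energy of 2.9 kcal/mol at ωB97X-D/6-311+G(d,p)//B3LYP-D3(BJ)/def2-SVP in the gas phase, in electronic energy, between the separate, relaxed molecules of the two sides.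

How far, then, does each barrier lie from the geometry's own level? Take the levels in the same order. For the change of basis set alone, in electronic energy in the gas phase, the change from B3LYP-D3(BJ)/def2-SVP to B3LYP-D3(BJ)/6-31G(d)//B3LYP-D3(BJ)/def2-SVP raises the barrier, counted from the separated molecules, by 1.5 kcal/mol. With the next name, in electronic energy in the gas phase, the change from B3LYP-D3(BJ)/def2-SVP to PBE0-D3(BJ)/def2-TZVP//B3LYP-D3(BJ)/def2-SVP raises the barrier, counted from the separated molecules, by 5.1 kcal/mol. Then comes the third single point: in electronic energy in the gas phase, the change from B3LYP-D3(BJ)/def2-SVP to M06-2X/def2-TZVP//B3LYP-D3(BJ)/def2-SVP raises the barrier, counted from the separated molecules, by 12.7 kcal/mol. For the pair that remains, in electronic energy in the gas phase, the change from B3LYP-D3(BJ)/def2-SVP to ωB97X-D/def2-SVP//B3LYP-D3(BJ)/def2-SVP raises the barrier, counted from the separated molecules, by 4.3 kcal/mol, and in electronic energy in the gas phase, the change from B3LYP-D3(BJ)/def2-SVP to ωB97X-D/6-311+G(d,p)//B3LYP-D3(BJ)/def2-SVP raises the barrier, counted from the separated molecules, by 8.6 kcal/mol.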